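`N#C[C:7]([O:2][CH2:1][CH:9]=[CH2:3])=[S:4]>>N#C[C:7](=[O:2])[S:4][CH2:3][CH:9]=[CH2:1]`

`CC(C)(C)[C:7]([O:2][CH2:1][CH:9]=[CH2:3])=[S:4]>>CC(C)(C)[C:7](=[O:2])[S:4][CH2:3][CH:9]=[CH2:1]`

The pair shown is made of two reactions of a single class: from left to right as drawn, a [3,3] rearrangement of an O-allylic thiono compound to the S-allylic thiolo compound, drawn as one step each time.

The single change between the two structures is the group on C7: a cyano group in the cyano member, a tert-butyl group in the tert-butyl member. On the left-hand side of each reaction, O2 links C7 to an allyl chain of three carbons, C1, C9 and C3, with C1 on O2 and C3 as the free methylene end, while S4 stands terminal on C7. On the right-hand side, S4 links C7 to those three carbons through C3, C1 is the free methylene end, and O2 stands terminal on C7. The account of the bonds is the same for both members. The right-hand side has the new bond S4-C3, and O2-C1 is gone. S4-C7 drops to a single bond and C7-O2 rises to a double bond. C9-C3 drops to a single bond and C1-C9 rises to a double bond. On both sides of each reaction the changed group stands directly on C7, an atom whose bonds change. O2 and S4 are the neighbours of C7, and C1, C9 and C3 lie further off from the group.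

Right-hand side less left-hand side, taken between the reactant and the product, each at its lowest located minimum: that is either member's reaction energy; a difference of 1.0 kcal/mol or less is too close to call; above that, the lower reaction energy is the more negative or less positive one; the same structures, those optimised in the gas phase, are used in both media; the reaction energies compared are electronic ones, from the single level B3LYP-D3(BJ)/def2-SVP.

The reaction energies in the gas phase are -9.8 kcal/mol (the cyano member) and -12.3 kcal/mol (the tert-butyl member): a difference of 2.5 kcal/mol, and the tert-butyl member lies lower.

For the reaction energy in a conductor-like polarizable continuum model of acetonitrile the calculation returns -9.9 kcal/mol for the cyano member and -12.7 kcal/mol for the tert-butyl member; the tert-butyl member's reaction energy is the lower of the two, by 2.8 kcal/mol.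

The difference, the tert-butyl member's reaction energy less the cyano member's, is what a formal exchange would cost or give: the tert-butyl member's reaction forwards together with the cyano member's backwards.

Between the gas phase and the conductor-like model of acetonitrile the shifts in reaction energy are -0.1 kcal/mol for the cyano member, -0.4 kcal/mol for the tert-butyl member; that takes the difference from -2.5 kcal/mol to -2.8 kcal/mol: a change of 0.3 kcal/mol.

For 143 pairs from 121 reactions of the class, a pair's difference changes by a median of 0.3 kcal/mol, against 0.4 kcal/mol for a reaction energy alone, both as sizes; in eight pairs out of ten the change is 0.6 kcal/mol or less; a lower member is named in the gas phase in 64 pairs; in the conductor-like model of acetonitrile that member stays lower in 52, gives way in none, and the call is too close in 12; this pair was itself counted.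

If the pair is a new one of this class, the difference in the gas phase is kept as the estimate in the conductor-like model of acetonitrile, with 0.6 kcal/mol either way covering eight cases out of ten; of the 64 ranked pairs the ranking survives in 52; for a single reaction energy the median shift is 0.4 kcal/mol, above the difference's 0.3 kcal/mol yet under two times that; the counts compare one setting with the other and give no verdict on the continuum model.

This pair's own difference changes by 0.3 kcal/mol between the two settings, within the rule's 0.6 kcal/mol; the ranking is the same both times: the tert-butyl member lies lower in the gas phase and in the conductor-like model of acetonitrile.

How often such an estimate holds was counted on some computed cases of the class; for further cases it may hold less often.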